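`CC(=O)[CH:2]=[N+:8]=[N-:3].CC(=O)[C:4](C)=[CH2:1]`

The bonds to make and to alter, C2-C4, N3-C1, C2-N8 and C4-C1, are read from the reaction as drawn: `CC(=O)[CH:2]=[N+:8]=[N-:3].CC(=O)[C:4](C)=[CH2:1]>>CC(=O)[C@@H:2]1[N:8]=[N:3][CH2:1][C@@:4]1(C)C(C)=O`. The step drawn here, read from left to right, is a 1,3-dipolar cycloaddition of a diazo compound to an alkene. In the diazo compound `CC(=O)[CH:2]=[N+:8]=[N-:3]`, an acetyl group stands on C2, which also carries one hydrogen and is doubly bonded to N8, and N8 is doubly bonded to the terminal N3. N8 bears the formal positive charge and N3 the formal negative charge. The alkene `[CH2:1]=[C:4](C)C(C)=O` has a methylene end, C1, doubly bonded to C4, and C4 carries a methyl group and an acetyl group. The product `CC(=O)[C@@H:2]1[N:8]=[N:3][CH2:1][C@@:4]1(C)C(C)=O` is a neutral five-membered ring of C2, N8, N3, C1 and C4, with a double bond between the two nitrogens. C2-C4 is a new bond, joining the diazo carbon to C4, and N3-C1 is a new bond, joining the terminal nitrogen to the methylene end. C2-N8 drops to a single bond, and C4-C1 drops to a single bond. The two acetyl groups stand on neighbouring ring atoms, C2 and C4, and both atoms are stereocentres as drawn. The two levels differ in how the energy is computed, not in the structures: the geometries are those of B3LYP-D3(BJ)/def2-SVP; the comparison is of electronic energies in the gas phase; a reaction energy is the difference between the separate, relaxed molecules of the two sides. From M06-2X/def2-TZVP to ωB97M-V/def2-TZVP this step's reaction energy goes from -24.8 kcal/mol to -29.4 kcal/mol: a shift of -4.6 kcal/mol. For this class (719 counted steps), shifts run from -4.9 kcal/mol to -3.6 kcal/mol in eight cases of ten, with a median of -4.3 kcal/mol; among those counted, this step lies inside that span. With a further step of this class in hand, the estimate of the reaction energy at ωB97M-V/def2-TZVP is the value at M06-2X/def2-TZVP less 4.3 kcal/mol; 0.7 kcal/mol is the margin (how far that span reaches from its median); the margin tells how well the one level can stand in for the other in this class, not how accurate either is. For this step the rule yields -24.8 kcal/mol less 4.3 kcal/mol, that is -29.1 kcal/mol; the value computed at ωB97M-V/def2-TZVP is -29.4 kcal/mol, 0.3 kcal/mol away, inside the margin.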